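Student: When these two computed steps are laid end to end, what changes in each of them, and how high do the saddle points stand?

Tutor: Begin with the first structure as drawn, `[H]/N=C(/C)NC(=C)C`, which with labels on the atoms that take part is `[H]/N=[C:7](/C)[NH:4][C:2](C)=[CH2:8]`. Read it atom by atom. An imine nitrogen with one hydrogen is double-bonded to C7. C7 carries a methyl group and is single-bonded to N4. N4 bears one hydrogen and is single-bonded to C2. C2 carries a methyl group of its own and is double-bonded to C8, a methylene end. Beside this molecule stands dihydrogen, `[H][H]`, whose two atoms are drawn without labels, `[H][H]`, and are called Ha and Hb here.

What does the opening step change? In the data set's entry, in step 1 C7-Ha and C8-Hb form and Hb-Ha and N4-C7 break. Two bonds form and two bonds break. In the product Ha is bonded to C7 and Hb is bonded to C8, and N4 and C7 are not bonded. Two bonds of the skeleton change as drawn: C8-C2 drops to a single bond, and C2-N4 rises to a double bond. At the saddle point the reacting atoms form a ring of six atoms: Ha, C7, N4, C2, C8 and Hb.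

How far has each of these bonds come at that saddle point? A word on the measures comes before the numbers: charges are IAO charges and bond orders are Wiberg bond orders in the IAO basis, at B3LYP-D3(BJ)/def2-SVP on the data set's geometries. The optimised geometry has lengths of 1.52 Å for C7-Ha and 1.30 Å for C8-Hb and 1.14 Å for Hb-Ha and 1.49 Å for N4-C7 at the saddle point of step 1. Which of the two new bonds to hydrogen has come further? For them the calculation finds a C7-Ha bond order of 0.39 and a C8-Hb bond order of 0.57. The two breaking bonds show an Hb-Ha bond order of 0.31 and an N4-C7 bond order of 0.90. For the two skeleton bonds there are a C8-C2 bond order of 1.28 and a C2-N4 bond order of 1.45.

Now the product side. It consists of two molecules, `[H]/N=C/C` and `CC(C)=N`, with labels `[H]/N=[CH:7]/C` and `C[C:2]([CH3:8])=[NH:4]`. In the molecule that holds C7, this carbon has its imine nitrogen, its methyl group and Ha. In its companion, C2 is double-bonded to N4, which bears one hydrogen, and C8 with Hb is now a methyl group. C2 carries two methyl groups there. What was one molecule with dihydrogen beside it is now a pair of imines.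

One note is needed where the two entries meet. An atom keeps its label through the whole chain. Among like atoms of a molecule, which one carries a label on is our convention, no finding.

These two imines are the reactants of the second step. In that entry, in step 2 C2-Ha and N4-C7 form and C7-Ha breaks. By its label, Ha sits on C7 in the reactant and on C2 in the product. N4 is bonded to C7 in the product, and C2-N4 drops to a single bond. The ring of reacting atoms at this saddle point has four atoms: C7, Ha, C2 and N4.

How far has each bond come here? The computed geometry shows lengths of 1.47 Å for C2-Ha and 1.86 Å for N4-C7 and 1.30 Å for C7-Ha at the saddle point of step 2. The two forming bonds have a C2-Ha bond order of 0.33 and an N4-C7 bond order of 0.48. The breaking bond and the imine bond beside it have a C7-Ha bond order of 0.49 and a C2-N4 bond order of 1.18.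

The product of this step is one molecule, `[H]/N=C(/C)NC(C)C`, with labels `[H]/N=[C:7](/C)[NH:4][CH:2](C)[CH3:8]`. Read it as you read the opening structure. The imine nitrogen is double-bonded to C7, which carries a methyl group and N4. N4 bears one hydrogen and an isopropyl group, whose central carbon is C2. No carbon-carbon double bond is drawn in it.

From the first structure to the last, by the labels: C8-Hb and C2-Ha are there at the end and were not at the start; Hb-Ha was there at the start and is not at the end; C7-Ha forms and breaks again on the way; N4-C7 breaks and forms again on the way.

What do the energies say of this chain of steps?

A barrier counts from the side before its step, each molecule optimised on its own; all energies are electronic energies, without zero-point or thermal corrections, at B3LYP-D3/TZVP in the gas phase. Energies: the RGD1 data set's own, at B3LYP-D3/TZVP; bond orders and charges: ours, at B3LYP-D3(BJ)/def2-SVP on its geometries; the set tied each saddle point to its reaction by a trained classifier and reports no path followed from any of them at a DFT level. We have joined these steps, which the data set holds as separate entries: one entry's product side is the next entry's reactant side, and its energies in the two entries agree within 0.05 kcal/mol. The numbers do not say that a molecule would take this road. Step by step, in kcal/mol from the starting molecules, a minus sign for below: barrier 57.4, saddle point 57.4, products -10.1; barrier 71.4, saddle point 61.3, product -33.0.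

Consider the middle side, the two imines: from the products of step 1 it is 67.5 kcal/mol back over step 1's saddle point and 71.4 kcal/mol on over step 2's: the way back is the lower one. On the two barriers: judged by electronic energy, step 2 is the slowest step of this chain: its barrier, 71.4 kcal/mol, is the largest, and it is also the largest rise to any later saddle point. For the closing side: this chain ends 33.0 kcal/mol below the starting molecules. For the second step's saddle point: the products of step 1 lie 10.1 kcal/mol below the starting molecules; step 2's barrier is 71.4 kcal/mol; so its saddle point lies 61.3 kcal/mol above the starting molecules. And over the whole chain: the saddle point of step 2, 61.3 kcal/mol above the starting molecules, is the highest point of this chain.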